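`C[C@@:6]1(c2ccc(F)cc2)[CH2:4][C:3](=O)[O:7]1`

A methyl group and a para-fluorophenyl group sit on C6, the carbon bonded to O7. Next to C6 stands C4, a methylene carbon with two hydrogens, and next to C4 stands C3, which bears the carbonyl oxygen. The step as drawn is `C[C@@:6]1(c2ccc(F)cc2)[CH2:4][C:3](=O)[O:7]1>>C[C:6](c1ccc(F)cc1)=[CH2:4].O=[C:3]=[O:7]`.

As drawn, from left to right, this step is a loss of carbon dioxide from a beta-lactone ([2+2] cycloreversion to an alkene).

What stands on the left? One molecule, `C[C@@:6]1(c2ccc(F)cc2)[CH2:4][C:3](=O)[O:7]1`, a lactone whose ring has four members: three carbons and one oxygen. C3 and O7 are the ester link of this ring. C6 is drawn as a stereocentre.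

What stands on the right? Two separate molecules. One is the alkene `[CH2:4]=[C:6](C)c1ccc(F)cc1`, in which C6 and C4 are the two alkene carbons and C4 is the methylene end. The other is carbon dioxide, `O=[C:3]=[O:7]`, which holds C3 and O7, with C3 between two oxygens. C6 carries no stereo mark on this side.

Which bonds are gone? C4-C3 breaks, and this parts the carbonyl carbon from the methylene carbon. C6-O7 breaks as well, and this parts the ring oxygen from the carbon with the methyl and aryl groups.

Which bonds are new? Each pair that gains a bond is already joined on the left. C4-C6 rises to a double bond. O7-C3 rises to a double bond.

A reaction energy here is the product side's energy less the reactant side's, taken between the separate, relaxed molecules of the two sides; the class is one in which one molecule becomes two; a single level serves throughout, B3LYP-D3(BJ)/def2-SVP in the gas phase, for geometries and harmonic frequencies too. A correction of -2.4 kcal/mol leads from this step's reaction energy of -8.6 kcal/mol in electronic energy to -11.0 kcal/mol with zero-point energy. The correction is a change in zero-point energy, the energy that every vibration keeps even at absolute zero: where one molecule splits, some of its vibrations turn into translation and rotation of the two parts, which takes from the product side's zero-point energy. Across all classes, over 8,144 computed steps in which one molecule becomes two (none larger than 24 non-hydrogen atoms), the median of the corrections is -3.8 kcal/mol and four in five fall between -5.0 kcal/mol and -2.4 kcal/mol; where no class is known, take 3.8 kcal/mol off the electronic reaction energy and keep a margin of 1.4 kcal/mol. In this class by itself 172 steps are counted: a median correction of -2.6 kcal/mol, with four in five from -3.2 kcal/mol to -2.3 kcal/mol; the step told here stands inside that range. Knowing the class sharpens the estimate: take 2.6 kcal/mol off the electronic reaction energy of a further step to reach the one with zero-point energy, margin 0.6 kcal/mol, that range's farthest reach from its median; a margin here is on the correction alone, not on the reaction energy's own accuracy. On this step, by the count of molecules alone, -8.6 kcal/mol less 3.8 kcal/mol gives -12.4 kcal/mol, 1.4 kcal/mol from the computed -11.0 kcal/mol: inside the count's margin of 1.4 kcal/mol. The class's rule on this step: -8.6 kcal/mol less 2.6 kcal/mol gives -11.2 kcal/mol, 0.2 kcal/mol from the computed -11.0 kcal/mol, inside the class's margin of 0.6 kcal/mol; the nearer estimate is the class's.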